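We start at the board with what the forecaster has in front of it: the two structures, the bonds that change, the level and the medium, and no number from the calculation. The step as drawn goes up first: `COC(=O)[C:5](S(C)(=O)=O)=[N+:7]=[N-:8].FC[C:6]#[CH:2]>>COC(=O)[C@@:5]1(S(C)(=O)=O)[N:7]=[N:8][CH:2]=[C:6]1CF`.

The step drawn here, read from left to right, is a 1,3-dipolar cycloaddition of a diazo compound to an alkyne.

We name the two molecules: partner A is `COC(=O)[C:5](=[N+:7]=[N-:8])S(C)(=O)=O`, which bears C5, N7 and N8, and partner B is `[CH:2]#[C:6]CF`, which bears C2 and C6. C5 carries the ester group and the methylsulfonyl group. C6 carries the fluoromethyl group, and C2 is the alkyne end with its hydrogen. Two new bonds form, C5-C6 and N8-C2, and they close a ring of five atoms: C5, C6, C2, N8 and N7. C5-N7 drops to a single bond, and C6-C2 drops from a triple to a double bond.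

Let us take the forecaster's reasoning slowly, before any number goes up. The forecaster reasoned that the two groups on C5 would stabilise the dipole heavily and make it a sluggish partner. It reasoned that the fluoromethyl group would be a mild acceptor on the alkyne. Neither partner should be polarised in a way that gives an easy climb. The forecaster expected the free-energy barrier to include the lost translational and rotational freedom of a tight cyclic transition state.

Next it turned to the two forming bonds. The forecaster judged C5 to be the more nucleophilic end of the dipole. It judged C6 to be the alkyne carbon made slightly more electrophilic by the fluoromethyl group, probably mistakenly, since an acceptor usually has that effect on the far carbon, here C2. On the forecaster's premise, C5-C6 should be the shorter of the two forming bonds at the transition state, with N8-C2 somewhat longer. The forecaster pictured both forming bonds as still long and the alkyne as only partly bent. From that picture the forecaster concluded that the transition state would sit roughly midway between reactants and product.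

Now we open the calculation. The path runs in one stage, and the saddle point has a single imaginary frequency of 484i cm-1.

Start with the bond at C5, where the optimised structure has a C5-C6 distance of 2.29 Å at the transition state. The forecast of 2.25 Å for C5-C6 turned out 0.04 Å too short, which counts as a hit.

Across the ring, at the nitrogen end, we find an N8-C2 distance of 2.13 Å. The forecast of 2.40 Å for N8-C2 turned out 0.27 Å too long.

For comparison, the finished ring has a C5-C6 distance of 1.49 Å at the product end of the path and an N8-C2 distance of 1.42 Å. Next comes the motion across the saddle point: C5-C6 makes up 52% of the stretching of the two forming bonds in the imaginary mode, and N8-C2 makes up 48% of the stretching of the two forming bonds in the imaginary mode.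

How far have the bonds come? For that we turn to bond orders, and the bond orders are of Wiberg's kind, in the IAO basis and the charges are IAO charges, at B3LYP-D3(BJ)/def2-SVP. The new bonds come in with a bond order of 0.29 for C5-C6 at the transition state and a bond order of 0.34 for N8-C2. Among the bonds already present we have a bond order of 1.24 for C5-N7, a bond order of 2.50 for C6-C2 and a bond order of 2.27 for N7-N8. C5-C6 stands at 29% of its change in bond order, and N8-C2 stands at 30% of its change in bond order. The pair has a synchronicity of 0.97 at the transition state, and N8-C2 and C5-C6 are about equally far along at the transition state. For the look of the transition state, the two forming bonds have made 29% of their change in bond order on average at the transition state. The blind forecast that the transition state would be central does not hold: this is an early transition state.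

That leaves the energy of the step. Energies are given in free energy (harmonic, 1 atm) at ωB97M-V/def2-TZVP//B3LYP-D3(BJ)/def2-SVP in the gas phase and a barrier is counted from the complex of the two partners, unless something else is named. Bending the molecules into this geometry comes at a cost, and the calculation asks for 24.0 kcal/mol of electronic energy to distort partner A into its transition-state shape at B3LYP-D3(BJ)/def2-SVP in the gas phase. Partner B needs 11.0 kcal/mol of electronic energy to distort partner B into its transition-state shape at B3LYP-D3(BJ)/def2-SVP in the gas phase. Opposite these stands an electronic interaction energy of -24.2 kcal/mol between the two distorted partners at the transition state at B3LYP-D3(BJ)/def2-SVP in the gas phase. The first barrier on our board is a 10.7 kcal/mol barrier in electronic energy above the separated molecules at B3LYP-D3(BJ)/def2-SVP in the gas phase. The whole step, read to its end, comes to a -35.3 kcal/mol reaction energy in free energy (harmonic, 1 atm) between the minima at the two ends of the path at ωB97M-V/def2-TZVP//B3LYP-D3(BJ)/def2-SVP in the gas phase. The barrier we came for is a 28.8 kcal/mol barrier in free energy (harmonic, 1 atm) above the complex of the two partners at ωB97M-V/def2-TZVP//B3LYP-D3(BJ)/def2-SVP in the gas phase. The blind forecast of 24.0 kcal/mol for the barrier in free energy (harmonic, 1 atm) above the complex of the two partners at ωB97M-V/def2-TZVP//B3LYP-D3(BJ)/def2-SVP in the gas phase turned out 4.8 kcal/mol too low.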